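`CC[C@@:9]1(c2cc(F)cc(F)c2)[CH2:3][C:4](=O)[O:6]1>>CC[C:9](c1cc(F)cc(F)c1)=[O:6].O=[C:4]=[CH2:3]`

`CC[C@@:9]1(c2ccccc2Cl)[CH2:3][C:4](=O)[O:6]1>>CC[C:9](c1ccccc1Cl)=[O:6].O=[C:4]=[CH2:3]`

The pair shown is made of two reactions of a single class: from left to right as drawn, a [2+2] cycloreversion of a beta-lactone to a ketene and a carbonyl compound each time.

A single group separates the two members: the aryl group on C9, a 3,5-difluorophenyl ring in the 3,5-difluorophenyl member and a 2-chlorophenyl ring in the 2-chlorophenyl member. On the left-hand side of each reaction stands one molecule with a four-membered ring of three carbons and one oxygen. Its ring atoms run C9, C3, C4, O6 and back to C9; C4 carries an exocyclic carbonyl oxygen, and C9 carries the aryl group and an ethyl group. On the right-hand side stand two molecules: a ketone, whose carbonyl carbon C9 is bonded to O6, and ketene, which holds C3, C4 and the exocyclic oxygen. The bonds C3-C9 and O6-C4 are gone from the right-hand side, and the ring with them. In their place the right-hand side has double bonds where the left-hand side has single ones: C3-C4 rises to a double bond, and so does C9-O6. The changed group stands directly on C9 on both sides, on a ring atom at the left and on the carbonyl carbon of the ketone at the right; ketene holds no part of it. The halogen atoms lie out on the aryl ring: the two fluorines meta to the ring carbon bonded to C9, the chlorine ortho to it.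

The reaction energies compared are electronic ones, from the single level B3LYP-D3(BJ)/def2-SVP; one definition serves both members: right-hand side less left-hand side, taken between the separate, relaxed molecules of the two sides; lower means further towards the negative; at 1.0 kcal/mol or less apart, two reaction energies are too close to call; in the solvent model no structure is relaxed again: reactants and products stand as optimised in the gas phase.

Taken in the gas phase, the reaction energy is 26.3 kcal/mol in the 3,5-difluorophenyl member's case and 30.9 kcal/mol in the 2-chlorophenyl member's; the difference comes to 4.6 kcal/mol, and the lower value belongs to the 3,5-difluorophenyl member.

The reaction energies in a conductor-like polarizable continuum model of toluene are 26.4 kcal/mol (the 3,5-difluorophenyl member) and 30.9 kcal/mol (the 2-chlorophenyl member); the difference comes to 4.5 kcal/mol, and the lower value belongs to the 3,5-difluorophenyl member.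

The 2-chlorophenyl member's reaction energy less the 3,5-difluorophenyl member's equals the energy of an exchange on paper, in which the 2-chlorophenyl member's reaction runs forwards and the 3,5-difluorophenyl member's backwards.

Between the gas phase and the conductor-like model of toluene the shifts in reaction energy are +0.1 kcal/mol for the 3,5-difluorophenyl member, 0.0 kcal/mol for the 2-chlorophenyl member; with its sign, the difference is +4.6 kcal/mol before and +4.5 kcal/mol after the change, 0.1 kcal/mol apart.

The count for this class covers 170 pairs built from 138 reactions: a pair's difference changes by a median of 0.2 kcal/mol, against 0.2 kcal/mol for a reaction energy alone, both as sizes; in eight pairs out of ten the change is 0.5 kcal/mol or less; 136 pairs can be ranked in the gas phase, and in the conductor-like model of toluene the ranking is unchanged in 135, reversed in none and lost, as too close, in 1; this pair was itself counted.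

For a pair of the class that was not counted, no correction is applied: the difference in the gas phase is taken over in the conductor-like model of toluene, and eight times out of ten that misses by 0.5 kcal/mol or less; in 135 of the 136 ranked pairs the lower member stays the same; for a single reaction energy the median shift, 0.2 kcal/mol, is not above the 0.2 kcal/mol by which a difference changes; the accuracy of the continuum model is not what these counts test.

The rule, applied to this pair, misses by 0.1 kcal/mol, within the 0.5 kcal/mol allowed; in the gas phase as in the conductor-like model of toluene, the lower reaction energy belongs to the 3,5-difluorophenyl member.

How often such an estimate holds was counted on some computed cases of the class; for further cases it may hold less often.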